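`CS[c:5]1o[cH:4][cH:3][cH:1]1.c1cc(C[CH:9]=[O:6])co1`

What happens to the transition state when the group on C5 changes from ethyl to methylthio, in a step where C5 itself gains a bond? Let us put the methylthio case on the board: `CS[c:5]1o[cH:4][cH:3][cH:1]1.c1cc(C[CH:9]=[O:6])co1>>CS[C@@:5]12O[C@@H:4]([CH:3]=[CH:1]1)[C@@H:9](Cc1ccoc1)[O:6]2`. The ethyl partner is `CCc1ccco1`, and the other molecule is `O=CCc1ccoc1` in both reactions.

We read the labels around the five-membered ring. C5 carries the varied group and is bonded to the ring oxygen and to C1; C4 is bonded to the ring oxygen and to C3. The aldehyde brings C9 and O6. Two bonds form: C4-C9 and C5-O6. C9-O6 drops to a single bond, and C3-C1 rises to a double bond. So the change sits directly on an atom that gains a bond, and the other new bond closes at C4, across the ring oxygen.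

Three questions are open on the board. How high is the barrier with each group? What happens to each new bond at the transition state? And how evenly do those two bonds form?

We begin with the barrier. Energies are given in electronic energy at ωB97M-V/def2-TZVP//B3LYP-D3(BJ)/def2-SVP in the gas phase and a barrier is counted from the separated molecules, unless something else is named. In the calculation, going from the ethyl member to the methylthio member lowers the barrier in electronic energy above the separated molecules at ωB97M-V/def2-TZVP//B3LYP-D3(BJ)/def2-SVP in the gas phase by 1.1 kcal/mol, from 20.5 kcal/mol to 19.4 kcal/mol.

Now we take each transition state bond by bond, beginning at C5, the carbon that carries the group. Comparing the two optimised structures, C5-O6 at the transition state of the ethyl member, 2.03 Å, is shorter than that bond at the transition state of the methylthio member, 2.09 Å. Next we go across the ring oxygen to the bond at C4. There, C4-C9 at the transition state of the ethyl member, 1.85 Å, is longer than that bond at the transition state of the methylthio member, 1.72 Å.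

We turn from lengths to bonding. Bond orders are Wiberg bond orders in the IAO basis, at B3LYP-D3(BJ)/def2-SVP. Which bond has come further in each member? At the transition state of the ethyl member, C5-O6 is less advanced than C4-C9, and at the transition state of the methylthio member, C5-O6 is less advanced than C4-C9. And the two forming bonds as a pair? The mean share of their change in bond order that the two forming bonds have made at the transition state of the ethyl member, 51%, is smaller than that at the transition state of the methylthio member, 57%. How evenly do they change? The synchronicity at the transition state of the methylthio member, 0.64, is smaller than that at the transition state of the ethyl member, 0.75. Where on the path do these saddle points stand? The transition state is central in both members.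

Where does the step end in the calculation? The reaction energy in electronic energy between the separate, relaxed molecules of the two sides at ωB97M-V/def2-TZVP//B3LYP-D3(BJ)/def2-SVP in the gas phase for the methylthio member, 0.2 kcal/mol, is higher than that for the ethyl member, -1.6 kcal/mol. A second pair of barrier values stands beside the first: the barrier in electronic energy above the separated molecules at B3LYP-D3(BJ)/def2-SVP in the gas phase for the ethyl member, 19.0 kcal/mol, is higher than that for the methylthio member, 16.5 kcal/mol.

And the C4-C9 distance at the transition state, does it go along with the barrier here?

In this pair the lower barrier in electronic energy above the separated molecules at ωB97M-V/def2-TZVP//B3LYP-D3(BJ)/def2-SVP in the gas phase goes with the shorter C4-C9 distance at the transition state.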